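Which groups sit on or next to the reacting atoms of `COC(=O)[C:3]#[N+:6][N-:8]C.C1C[C:1](=[O:9])C1>>COC(=O)[C:3]1=[N:6][N:8](C)[C:1]2(CCC2)[O:9]1`? The chain of C3, N6 and N8 carries a methyl ester group on C3 and a methyl group on N8. C3 and N6 share a triple bond, N6 bears a formal positive charge and N8 a formal negative charge. The partner is cyclobutanone, `[O:9]=[C:1]1CCC1`: its carbonyl carbon C1 is doubly bonded to O9 and stands between two methylene groups of the four-membered ring.

As drawn, from left to right, this step is a 1,3-dipolar cycloaddition of a nitrile imine to a carbonyl group.

Which bonds change, and between which atoms? Two bonds form: C3-O9 forms between the carbonyl oxygen and the carbon bearing the ester group, and N8-C1 forms between the methylated nitrogen and the carbonyl carbon. C3-N6 drops to a double bond, and O9-C1 drops to a single bond.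

What does the drawn product contain? The structure `COC(=O)[C:3]1=[N:6][N:8](C)[C:1]2(CCC2)[O:9]1` holds a five-membered ring of C3, N6, N8, C1 and O9. C1 is the spiro atom that this ring shares with the four-membered ring. The formal charges on N6 and N8 are absent from this structure.

One level serves throughout, B3LYP-D3(BJ)/def2-SVP, and the energies are electronic; no structure was relaxed in a solvent model: each such model acts on the gas-phase geometries as they are; a barrier is counted from the separated molecules. For this step a barrier of 5.9 kcal/mol in the gas phase stands beside one of 7.5 kcal/mol in a conductor-like polarizable continuum model of toluene, and the shift is +1.6 kcal/mol. Taking the 54 counted steps of the class together, the median of the shifts is +1.6 kcal/mol, and +1.0 kcal/mol to +2.1 kcal/mol is the span of eight in ten; this step, itself counted, lies within that span. If a further step of this class is in question, its barrier in the gas phase plus 1.6 kcal/mol stands for the one in the conductor-like model of toluene, plus or minus 0.6 kcal/mol, the span's greatest distance from the median; such a margin leaves the continuum model's own error aside. Put to this step, the rule gives 5.9 kcal/mol plus 1.6 kcal/mol, or 7.5 kcal/mol: to the tenth the barrier computed in the conductor-like model of toluene; the barrier in the gas phase, left as it is, lies 1.6 kcal/mol from the value computed in the conductor-like model of toluene.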